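`C=C(O)[CH:6](C)C[CH:5]1C[O:3]1`

Which bonds have to be made and broken among C5, C6, O3 and H6? Take the reaction as drawn: `C=C(O)[CH:6](C)C[CH:5]1C[O:3]1>>C=C(O)[C:6]1(C)C[CH:5]1C[OH:3]`. In this step, as in every member of its class, a carbon-carbon bond forms, a hydrogen-oxygen bond forms, a carbon-hydrogen bond breaks and a carbon-oxygen bond breaks; the members are steps that start from one molecule, all from two public data sets and recomputed here. Membership goes by the changing bonds and by which of them share an atom, not by what else the molecule bears; the largest member has 10 non-hydrogen atoms. What does the reactant look like? `C=C(O)[CH:6](C)C[CH:5]1C[O:3]1` is a chain with an enol at one end and an epoxide at the other. The enol carbon that bears the hydroxyl group is bonded to C6. C6 carries a methyl group, the hydrogen H6 and a methylene group, and that methylene group links it to C5. C5 is a ring atom of the epoxide, a three-membered ring of C5, O3 and a second methylene group, and it bears one hydrogen of its own. Where does H6 go? In the same step C6-H6 breaks and O3-H6 forms, and H6 ends up on oxygen. C5-O3 breaks, the epoxide opens, and C5-C6 forms. What is new in `C=C(O)[C:6]1(C)C[CH:5]1C[OH:3]`? You get a three-membered carbon ring of C5, C6 and the methylene group that lay between them. C6 now carries the methyl group and the enol carbon outside that ring. C5 bears its own hydrogen and a hydroxymethyl group, whose oxygen is O3 with the former H6 on it. Both barriers are electronic energies in the gas phase, counted from the minimum at the reactant end of the path, on geometries from B3LYP-D3(BJ)/def2-SVP. This step's barrier is 65.6 kcal/mol at B3LYP-D3(BJ)/def2-SVP and 67.8 kcal/mol at ωB97M-V/def2-TZVP: it moves by +2.2 kcal/mol. Over 37 steps of the class, computed alike, that change has a median of +2.1 kcal/mol; its middle eight tenths run from +0.9 kcal/mol to +3.9 kcal/mol: this step lies inside that span. For a next step computed alike expect the barrier at ωB97M-V/def2-TZVP within 1.8 kcal/mol of its barrier at B3LYP-D3(BJ)/def2-SVP plus the class's median: in the class itself that held for eight of ten or more of the steps. Taken as it is, this step's barrier at B3LYP-D3(BJ)/def2-SVP misses the one at ωB97M-V/def2-TZVP by 2.2 kcal/mol; with the median added the sum reads 67.7 kcal/mol and misses by 0.1 kcal/mol: within the allowance. This step is itself among the 37 steps counted.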